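Which bonds have to be made and broken in `O=[C:7]=[CH:1]c1cccs1.Fc1cc(F)cc([CH:6]=[O:3])c1>>O=[C:7]1[C@H:1](c2cccs2)[C@H:6](c2cc(F)cc(F)c2)[O:3]1`, and what stands at the reacting atoms? The step drawn here, read from left to right, is a [2+2] cycloaddition of a ketene with a carbonyl compound to a beta-lactone.

C1-C6 and C7-O3 have to be made: two bonds form, and each joins an atom of one reactant to an atom of the other. C1-C7 drops to a single bond, and C6-O3 drops to a single bond. One reactant, `O=[C:7]=[CH:1]c1cccs1`, is the ketene: C7 is double-bonded to C1 and to an oxygen that bears no label. C1 carries one hydrogen and a thiophene ring, attached through the ring carbon next to sulfur. The other reactant, `Fc1cc(F)cc([CH:6]=[O:3])c1`, is an aldehyde: C6 is double-bonded to O3 and carries one hydrogen and a benzene ring. That benzene ring bears two fluorine atoms, each meta to the ring carbon attached to C6. The product, `O=[C:7]1[C@H:1](c2cccs2)[C@H:6](c2cc(F)cc(F)c2)[O:3]1`, contains a four-membered ring of three carbons and one oxygen. In it, C7 is the carbonyl carbon of the cyclic ester, with single bonds to C1 and O3. C1 has four different neighbours: hydrogen, the thiophene ring, C6 and C7. C6 also has four different neighbours: hydrogen, the difluorophenyl ring, C1 and O3. C1 and C6 are stereocentres in the product, and each is drawn with a defined configuration.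

The energies are electronic, in the gas phase; both levels are run on one set of geometries, from B3LYP-D3(BJ)/def2-SVP; each reaction energy is taken between the separate, relaxed molecules of the two sides. This step's reaction energy reads -19.6 kcal/mol at B3LYP/def2-SVP and -28.5 kcal/mol at B3LYP-D3(BJ)/def2-SVP: the reaction energy shifts by -8.9 kcal/mol. Among the 383 steps counted for this class, the shift has a median of -5.6 kcal/mol, eight of ten from -7.2 kcal/mol to -4.3 kcal/mol; among those counted, this step lies under that span. With a further step of this class in hand, the estimate of the reaction energy at B3LYP-D3(BJ)/def2-SVP is the value at B3LYP/def2-SVP less 5.6 kcal/mol, allowing 1.6 kcal/mol, as far as that span reaches from the median; it is the shift's spread that the margin measures: how near either level comes to the true value is another matter. This step by the rule: -19.6 kcal/mol less 5.6 kcal/mol comes to -25.2 kcal/mol; at B3LYP-D3(BJ)/def2-SVP the calculation gives -28.5 kcal/mol, a gap of 3.3 kcal/mol, outside the margin.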